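All a forecaster could see was the drawing of the step and which bonds change: `CCC[C@:7]1([Se@@:6](C)=[O:1])CCC[CH2:2]1>>CCC[C:7]1=[CH:2]CCC1.C[Se:6][OH:1]`. What it could not see was any number from the calculation, neither an energy nor a length nor a bond order.

The drawing alone tells a good deal. The molecule on the left holds a five-membered carbon ring. C7 in that ring carries a propyl chain and a selenium atom, and that selenium carries a methyl group and the oxygen O1. C2 is the ring neighbour of C7 and carries H2. On the right stand a cyclopentene, with its double bond between C7 and C2, and a small selenium compound that has kept its methyl group and now holds the former H2 on O1. H2-O1 forms, H2-C2 breaks and C7-Se6 breaks, while C2-C7 rises to a double bond and Se6-O1 drops to a single bond. The step drawn here, read from left to right, is a selenoxide syn elimination.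

The forecaster pictured a cyclic transfer in a single move, with O1 taking H2 from C2 as C7-Se6 came apart. The forecaster reasoned that the strongly polarised selenium-oxygen bond would make O1 a strong base. It argued that the carbon-selenium bond would be long and weak, and that it should stretch easily. The forecaster thought that a trisubstituted double bond growing in the ring should help the transition state. So the forecaster expected a gentle elimination, and it guessed a barrier to match. For the lengths, the forecaster reasoned that the selenium group would be pushed off as the hydrogen moved, and it expected a good stretch in C7-Se6. The forecaster pictured H2 shared between C2 and O1, with H2-C2 lengthened to suit. The forecaster judged that the stretching would be moderate and the double bond only partly formed. It concluded that the transition state should sit at the centre of the path, resembling neither side.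

Now to what the calculation has to say, starting with the cost of the step. For the energies, here the level is ωB97X-D/def2-TZVP//B3LYP-D3(BJ)/def2-SVP in the gas phase, energies are told in electronic energy and a barrier is measured from the reactant at its lowest located minimum, save where something else is named. The elimination has to pay a 23.4 kcal/mol barrier at ωB97X-D/def2-TZVP//B3LYP-D3(BJ)/def2-SVP in the gas phase, in electronic energy, above the reactant at its lowest located minimum. The blind forecast of 22.0 kcal/mol for the barrier in electronic energy above the reactant at its lowest located minimum at ωB97X-D/def2-TZVP//B3LYP-D3(BJ)/def2-SVP in the gas phase came out 1.4 kcal/mol too low, which counts as a hit. The balance of the whole step comes to a reaction energy of 1.1 kcal/mol at ωB97X-D/def2-TZVP//B3LYP-D3(BJ)/def2-SVP in the gas phase, in electronic energy, between the separate, relaxed molecules of the two sides.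

Next comes the geometry, and the bond to selenium is the one a chemist would look at first. The path starts with C7-Se6 measuring 2.04 Å at the reactant end of the path, and the saddle point has C7-Se6 measuring 2.60 Å at the transition state. The forecast of 2.40 Å for C7-Se6 came out 0.20 Å too short.

On the carbon side of the moving hydrogen, the path starts with H2-C2 measuring 1.10 Å at the reactant end of the path, and the saddle point has H2-C2 measuring 1.27 Å at the transition state. The forecast of 1.35 Å for H2-C2 came out 0.08 Å too long, which counts as a hit. On the oxygen side, the saddle point has H2-O1 measuring 1.35 Å, and the path ends with H2-O1 measuring 0.98 Å at the product end of the path. The optimised saddle point also keeps the four atoms of the transfer in one plane, with an angle H2-C2-C7-Se6 of 0° at the transition state.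

Lengths are one measure of how far the bonds have come, and bond orders are another. Here the charges are IAO charges and the bond orders are of Wiberg's kind, in the IAO basis, at B3LYP-D3(BJ)/def2-SVP. The saddle point carries H2-C2 with a bond order of 0.54 at the transition state, H2-O1 with a bond order of 0.35 and C7-Se6 with a bond order of 0.38. The bond order of C7-Se6 at the transition state, 0.38, is smaller than that of H2-C2, 0.54. The double bond of the cyclopentene is in the making there, with C2-C7 with a bond order of 1.27 at the transition state.

The charges can be read at two points on the path. The moving hydrogen goes from H2 with a charge of 0.14 e at the reactant end of the path to H2 with a charge of 0.22 e at the transition state. The ring carbon that loses selenium goes from C7 with a charge of -0.09 e at the reactant end of the path to C7 with a charge of 0.06 e at the transition state.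

Progress along each bond comes next. H2-C2 has covered 43% of the way to its product bond order, and H2-O1 has covered 41% of the way to its product bond order. H2-C2 and H2-O1 are about equally far along at the transition state, and along the path H2-C2 and H2-O1 change together. On the selenium side, C7-Se6 has covered 52% of the way to its product bond order at the transition state. The path runs in one stage. On average the three forming and breaking bonds stand at 46% of their change in bond order at the transition state. The blind forecast that the transition state would be central holds: the saddle point is central.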